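Which groups sit on the reacting atoms? You can read that off the drawing: `O=[c:6]1[o:4][c:9](-c2ccc(-c3ccccc3Cl)s2)[n:2][s:8]1>>O=[C:6]=[O:4].Clc1ccccc1-c1ccc([C:9]#[N+:2][S-:8])s1`. As drawn, from left to right, this step is a loss of carbon dioxide from a 1,3,4-oxathiazol-2-one to a nitrile sulfide.

Take the left side first. There you have one molecule, `O=[c:6]1[o:4][c:9](-c2ccc(-c3ccccc3Cl)s2)[n:2][s:8]1`, and the ring with the nitrogen in it has five members. What hangs on C9? A thiophene ring, joined through the carbon next to its sulfur. On the far side of that sulfur, the neighbouring thiophene carbon carries a phenyl ring, and the phenyl ring bears a chlorine on the carbon beside the junction. And what sits on C6? A carbonyl oxygen outside the ring, which you will meet again. N2 and S8 carry no substituent at all: each has only its two ring neighbours.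

Now the right side, where you count two molecules. One is `O=[C:6]=[O:4]`, carbon dioxide, with C6 between O4 and the carbonyl oxygen. The other is `[S-:8][N+:2]#[C:9]c1ccc(-c2ccccc2Cl)s1`, an open chain of C9, N2 and S8, with the thiophene on C9, a formal positive charge on N2 and a formal negative charge on S8.

Which bonds are gone? Two bonds break: C9-O4 breaks, and S8-C6 breaks. Which are new? No pair of atoms is joined on the right that was apart on the left. C6-O4 rises to a double bond. C9-N2 is drawn as a triple bond in the chain.

Both levels are run on one set of geometries, from B3LYP-D3(BJ)/def2-SVP; a reaction energy is the difference between the separate, relaxed molecules of the two sides; electronic energies in the gas phase are used throughout. At B3LYP-D3(BJ)/def2-SVP this step's reaction energy is 13.3 kcal/mol; at ωB97M-V/def2-TZVP it is 22.1 kcal/mol, a shift of +8.8 kcal/mol. Within the class, over 261 counted steps, the shift has a median of +7.5 kcal/mol, eight of ten from +6.1 kcal/mol to +9.0 kcal/mol; this step, one of those counted, lies inside that span. On a further step of the class, add 7.5 kcal/mol to the value at B3LYP-D3(BJ)/def2-SVP, and the result estimates its reaction energy at ωB97M-V/def2-TZVP, allowing 1.5 kcal/mol, as far as that span reaches from the median; such a margin covers the move from one level to the other and says nothing of the error left at the second. Applied to this step, the rule turns 13.3 kcal/mol into 20.8 kcal/mol (plus 7.5 kcal/mol), where ωB97M-V/def2-TZVP gives 22.1 kcal/mol; 1.3 kcal/mol apart, inside the margin.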